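`CC[C:3]1=[C:10](C(F)(F)F)[O:4][C:9](=[O:2])[C:6]1=[O:5]>>CC[C:3]([C:10](C(F)(F)F)=[O:4])=[C:6]=[O:5].[C-:9]#[O+:2]`

`CCC(=O)[C:3]1=[C:10](C(F)(F)F)[O:4][C:9](=[O:2])[C:6]1=[O:5]>>CCC(=O)[C:3]([C:10](C(F)(F)F)=[O:4])=[C:6]=[O:5].[C-:9]#[O+:2]`

Taken from left to right as drawn, the one reaction is a loss of carbon monoxide from a furan-2,3-dione to an alpha-oxoketene and so is the other.

Both members start from the same five-membered ring, closed by C3, C10, O4, C9 and C6, with a trifluoromethyl group on C10, O2 on C9 and O5 on C6. On the left-hand side of each reaction stands this one ring molecule; on the right-hand side stand two molecules, an open-chain ketene and carbon monoxide. The bond changes are the same for the two members. O4-C9 and C9-C6 break, and C9 leaves the ring with O2 attached. In the carbon monoxide, C9-O2, drawn double on the left-hand side, is a triple bond, with a formal negative charge on C9 and a formal positive charge on O2. In the open chain, C6-C3 rises to a double bond, and C3, C6 and O5 make up the ketene unit. O4-C10 rises to a double bond, and C10 becomes a ketone carbon. C3-C10 drops to a single bond. The one group changed is the substituent on C3: an ethyl group in the ethyl member, a propanoyl group in the propanoyl member. The ethyl group is attached through its methylene carbon, the propanoyl group through its carbonyl carbon. On each side of both reactions this group sits directly on C3, an atom whose bonds change.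

A reaction energy is, for both members, the difference between the separate, relaxed molecules of the two sides, left-hand side subtracted from right-hand side; the four reaction energies are computed at B3LYP-D3(BJ)/def2-SVP for the gas phase; the same structures, optimised at B3LYP-D3(BJ)/def2-SVP, are used for both kinds of energy, and the harmonic frequencies come from that level; lower means further towards the negative; at 1.0 kcal/mol or less apart, two reaction energies are too close to call; a molecule's zero-point-corrected energy takes in, beside the electronic energy, the energy that its harmonic vibrations keep at absolute zero.

For the reaction energy in electronic energy the calculation returns 18.4 kcal/mol for the ethyl member and 12.6 kcal/mol for the propanoyl member: the propanoyl member is lower in reaction energy by 5.8 kcal/mol.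

The ethyl member has a reaction energy of 14.4 kcal/mol in the zero-point-corrected energy, the propanoyl member one of 8.6 kcal/mol: a difference of 5.8 kcal/mol, and the propanoyl member lies lower.

Subtracting the ethyl member's reaction energy from the propanoyl member's gives the energy of a formal exchange: the propanoyl member's reaction forwards, the ethyl member's backwards.

On going from electronic energy to the zero-point-corrected energy the reaction energy of the ethyl member shifts by -4.0 kcal/mol, the one of the propanoyl member by -4.0 kcal/mol: the difference stays at -5.8 kcal/mol, the same to the tenth.

The count for this class covers 341 pairs built from 235 reactions: this change of the kind of energy shifts a reaction energy by 4.3 kcal/mol and the difference within a pair by 0.1 kcal/mol, median sizes; in eight pairs out of ten the difference changes by at most 0.2 kcal/mol; ranking is possible in electronic energy for 196 pairs: in the zero-point-corrected energy the ranking comes out the same in 193, opposite in none, too close to call in 3; this pair was itself counted.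

Looking ahead to the next pair of this class, carry the difference in electronic energy over unchanged; eight times out of ten the difference in the zero-point-corrected energy lies within 0.2 kcal/mol of that; of the 196 ranked pairs the ranking survives in 193; single reaction energies are shifted at least twice as much, 4.3 kcal/mol against 0.1 kcal/mol in the median; whether the harmonic treatment is right in itself, these counts do not say.

In this pair the difference is the same to the tenth at both settings, within the rule's 0.2 kcal/mol; the propanoyl member stays the lower member, in electronic energy and in the zero-point-corrected energy.

How often such an estimate holds was counted on some computed cases of the class; for further cases it may hold less often.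

The electronic reaction energies are better taken from ωB97M-V/def2-TZVP, which on the same geometries gives +11.7 kcal/mol for the ethyl member and +4.6 kcal/mol for the propanoyl member.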